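`C[CH:9]=[N+:3]=[N-:2].C/[CH:1]=[CH:6]/C1CCC1`

The diazo carbon C9 carries a methyl group and a hydrogen and is bonded to N3, and N2 is the terminal nitrogen. On the alkene, C1 bears a methyl group and C6 a cyclobutyl group, and these two groups stand trans across the double bond. The reaction as drawn is `C[CH:9]=[N+:3]=[N-:2].C/[CH:1]=[CH:6]/C1CCC1>>C[C@@H:9]1[N:3]=[N:2][C@H:1](C)[C@H:6]1C1CCC1`. C9-C6 and N2-C1 form as new bonds, C6-C1 drops to a single bond, and C9-N3 drops to a single bond. The product is a five-membered ring of C9, N3, N2, C1 and C6, with a double bond between the two nitrogens.

As drawn, from left to right, this step is a 1,3-dipolar cycloaddition of a diazo compound to an alkene.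

From the structures one would expect no strong matching between the partners, since the alkene carries only alkyl groups. The forecaster judged that the substituted alkene termini would add a cost at each forming bond. The barrier should therefore stand above that of the parent case. The forecaster reasoned that two sigma bonds would be gained for two pi bonds lost, so the step should run clearly downhill. Three adjacent substituted ring carbons were expected to take back some of that gain.

From here on, energies are given in electronic energy at ωB97M-V/def2-TZVP//B3LYP-D3(BJ)/def2-SVP in the gas phase and a barrier is counted from the separated molecules, unless something else is named. The calculation gives a barrier of 15.2 kcal/mol above the separated molecules, in electronic energy at ωB97M-V/def2-TZVP//B3LYP-D3(BJ)/def2-SVP in the gas phase. The blind forecast of 21.0 kcal/mol for the barrier in electronic energy above the separated molecules at ωB97M-V/def2-TZVP//B3LYP-D3(BJ)/def2-SVP in the gas phase came out 5.8 kcal/mol too high.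

This is one number for the saddle point among several. With zero-point energy, the step has a barrier of 16.6 kcal/mol above the separated molecules, in electronic energy with zero-point energy at ωB97M-V/def2-TZVP//B3LYP-D3(BJ)/def2-SVP in the gas phase. The enthalpy entry is a barrier of 15.8 kcal/mol above the separated molecules, in enthalpy at ωB97M-V/def2-TZVP//B3LYP-D3(BJ)/def2-SVP in the gas phase.

The free energy of activation is the free-energy difference between the transition state and the reactants in their standard state, the quantity that governs the rate of the step. For this step it comes to a barrier of 29.6 kcal/mol above the separated molecules, in free energy (harmonic, 1 atm) at ωB97M-V/def2-TZVP//B3LYP-D3(BJ)/def2-SVP in the gas phase. A different treatment of the low modes brings a barrier of 29.9 kcal/mol above the separated molecules, in free energy (low modes after Grimme, 1 atm) at ωB97M-V/def2-TZVP//B3LYP-D3(BJ)/def2-SVP in the gas phase. A change of standard state gives a barrier of 27.8 kcal/mol above the separated molecules, in free energy (harmonic, 1 M) at ωB97M-V/def2-TZVP//B3LYP-D3(BJ)/def2-SVP in the gas phase.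

The next question is what the method does while the structures stay fixed. The barrier in electronic energy above the separated molecules in the gas phase, always with the saddle point and the minima on both sides as optimised at B3LYP-D3(BJ)/def2-SVP, comes to 11.7 kcal/mol at B3LYP-D3(BJ)/def2-SVP, 10.4 kcal/mol at B3LYP-D3(BJ)/6-31G(d), 14.2 kcal/mol at B3LYP-D3(BJ)/def2-TZVP, 14.5 kcal/mol at ωB97X-D/def2-SVP and 15.2 kcal/mol at ωB97M-V/def2-TZVP.

Continuum solvent comes last. For acetonitrile, going from the gas phase to the SMD (solvation model based on density) continuum model of acetonitrile at B3LYP-D3(BJ)/def2-SVP, in electronic energy, moves the barrier, counted from the separated molecules, by 0.7 kcal/mol: the two values count as about the same. For toluene, going from the gas phase to the SMD (solvation model based on density) continuum model of toluene at B3LYP-D3(BJ)/def2-SVP, in electronic energy, moves the barrier, counted from the separated molecules, by 0.8 kcal/mol: the two values count as about the same.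

What remains is where the step leads. The path closes with a -38.8 kcal/mol reaction energy between the minima at the two ends of the path, in electronic energy at ωB97M-V/def2-TZVP//B3LYP-D3(BJ)/def2-SVP in the gas phase. The reaction has a -42.5 kcal/mol reaction energy between the separate, relaxed molecules of the two sides, in electronic energy at ωB97M-V/def2-TZVP//B3LYP-D3(BJ)/def2-SVP in the gas phase. The blind forecast of -36.0 kcal/mol for the reaction energy in electronic energy between the separate, relaxed molecules of the two sides at ωB97M-V/def2-TZVP//B3LYP-D3(BJ)/def2-SVP in the gas phase came out 6.5 kcal/mol too high.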